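What does the transition state look like when a nitrogen of the pyrazolide meets a ring carbon that carries chlorine? Begin with the drawing: `c1[c:1]([Cl:9])ncc(c1)CSc1oc(-c2ccccc2Cl)nn1.c1cc[n-:8]n1>>[Cl-:9].c1c[n:8](-[c:1]2ncc(CSc3oc(nn3)-c3ccccc3Cl)cc2)nc1`. The change drawn is an attack by an anionic nucleophile at an aromatic carbon that bears a halogen.

Now read the substrate with me. C1 sits in a six-membered ring with one ring nitrogen, and that nitrogen is bonded directly to C1. Cl9 hangs on C1. Further round the ring, a methylene group links through sulfur to a five-membered ring with two nitrogens and one oxygen, and that ring carries a chlorinated benzene ring. You can check in the drawing that this second chlorine stays in place in the product. The pyrazolide is a five-membered ring with two adjacent nitrogens, and N8 bears the formal negative charge.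

Which bonds change? Two of them: C1-N8 forms and Cl9-C1 breaks. That gives you two questions. How long are these bonds at the transition state, and how much bond is there in each?

The saddle point shows C1-N8 of length 1.98 Å and Cl9-C1 at 1.80 Å in the transition structure. Compare Cl9-C1 measuring 1.75 Å at the reactant end and C1-N8 measuring 1.41 Å at the end of the path. For the second question, note that GFN2-xTB yielded the Wiberg bond orders and the charges. The calculation puts a C1-N8 bond order of 0.39 at the transition state beside a Cl9-C1 bond order of 0.88.

Which partner gives electrons? The pyrazolide has given up charge at the saddle point, and the substrate has taken up charge at the transition state.

Now the energies: barriers start from the complex of the two partners, as gas-phase electronic energy, unless noted. The neural network potential OrbMol v2 gave energies and structures. How high is the barrier? The computation yields a barrier of 19.3 kcal/mol. And where does the step finish? It comes out with a reaction energy of -24.0 kcal/mol between the two end minima, where the products lie together as one complex. The barrier comes from one initial conformer. The potential aims to copy ωB97M-V/def2-TZVPD. To match DFT on like steps, the energy of the saddle point was lowered by three tenths of a kcal/mol.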